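`CC(C)/[CH:8]=[S+:4]/[O-:9].CC[C:1](C)=[CH2:6]>>CC[C@@:1]1(C)[C@H:8](C(C)C)[S:4][O:9][CH2:6]1`

`CC(C)/[CH:8]=[S+:4]/[O-:9].C[C:1](c1ccoc1)=[CH2:6]>>CC(C)[C@@H:8]1[S:4][O:9][CH2:6][C@@:1]1(C)c1ccoc1`

The pair shown is made of two reactions of a single class: from left to right as drawn, a 1,3-dipolar cycloaddition of a sulfine (a thiocarbonyl oxide) to an alkene each time.

A single group separates the two reactions: on C1 of the alkene, the ethyl member carries an ethyl group and the 3-furyl member a 3-furyl group, bonded through a carbon of its furan ring. On the left-hand side of each reaction stand two separate molecules. One is the sulfine, the same in both members: C8 bears an isopropyl group and a hydrogen and is double-bonded to S4, and S4, with a formal positive charge, is bonded to O9, with a formal negative charge. The other is the alkene, with a C1-C6 double bond, a methylene end at C6, and a methyl group beside the varied group on C1. On the right-hand side stands one neutral molecule, built on a five-membered ring of C1, C8, S4, O9 and C6. Two bonds are new in both members: C8-C1 forms between the two carbons, and O9-C6 forms between the oxygen and the methylene end. C8-S4 drops to a single bond, and C1-C6 drops to a single bond. The varied group stands directly on C1, an atom whose bonds change: an alkene carbon on the left-hand side, a ring carbon on the right-hand side.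

Reactants and products keep their gas-phase structures, and the solvent model is applied to these in a single-point calculation; only the medium changes; the reaction energies stay electronic and at B3LYP-D3(BJ)/def2-SVP; which member has the lower, that is the more negative, reaction energy is said only for differences above 1.0 kcal/mol; one definition serves both members: right-hand side less left-hand side, taken between the separate, relaxed molecules of the two sides.

In the gas phase the reaction energy of the ethyl member is -39.7 kcal/mol and that of the 3-furyl member -38.9 kcal/mol: a difference of 0.8 kcal/mol, too close to call.

In a conductor-like polarizable continuum model of acetonitrile, -37.0 kcal/mol is computed as the reaction energy of the ethyl member, -35.5 kcal/mol as that of the 3-furyl member; the ethyl member's reaction energy is the lower of the two, by 1.5 kcal/mol.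

The difference, the 3-furyl member's reaction energy less the ethyl member's, is what a formal exchange would cost or give: the 3-furyl member's reaction forwards together with the ethyl member's backwards.

From the gas phase to the conductor-like model of acetonitrile, +2.7 kcal/mol is the shift of the ethyl member's reaction energy and +3.4 kcal/mol that of the 3-furyl member's: the difference goes from +0.8 kcal/mol to +1.5 kcal/mol, a change of 0.7 kcal/mol.

The count for this class covers 480 pairs built from 376 reactions: the median sizes are 3.4 kcal/mol for the shift of a reaction energy and 0.6 kcal/mol for the change of a difference; in eight pairs out of ten the change stays at 1.1 kcal/mol or less; for the 374 pairs that can be ranked in the gas phase, the ranking in the conductor-like model of acetonitrile is the same in 338, reversed in none and too close to call in 36; this pair was itself counted.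

On a further pair from this class, estimate the difference in the conductor-like model of acetonitrile by the one in the gas phase; eight times out of ten the two lie within 1.1 kcal/mol; the lower member stays the lower in 338 of 374 pairs that can be ranked; one reaction energy alone shifts by 3.4 kcal/mol in the median, at least double the 0.6 kcal/mol of a difference; the accuracy of the continuum model is not what these counts test.

Carried over unchanged, this pair's difference would be off by 0.7 kcal/mol, within the 1.1 kcal/mol allowed; in the gas phase no lower member can be named, while in the conductor-like model of acetonitrile the ethyl member lies lower.

How often such an estimate holds was counted on some computed cases of the class; for further cases it may hold less often.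

A basis as small as def2-SVP describes oxidised sulfur poorly. On the same geometries the more reliable ωB97M-V/def2-TZVP gives gas-phase reaction energies of -31.5 kcal/mol for the ethyl member and -31.6 kcal/mol for the 3-furyl member.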